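Let us put the step on the board: `CC(=O)N[c:2]1o[cH:3][cH:7][cH:4]1.FC[CH:9]=[O:1]>>CC(=O)N[C@:2]12O[C@H:3]([CH:7]=[CH:4]1)[O:1][C@H:9]2CF`. We look at what sits on the reacting atoms. In the five-membered ring, C2 carries the nitrogen of the acetamide group and is bonded to the ring oxygen and to C4. C3, on the other side of that ring oxygen, carries only a hydrogen and is bonded to C7. In the aldehyde, C9 carries a hydrogen and the fluoromethyl group, and O1 is the carbonyl oxygen. The fluorine sits on the carbon next to C9.

Two bonds form as drawn: C2-C9 and C3-O1. The ring oxygen stays bonded to both C2 and C3. C9-O1 drops to a single bond, C2-C4 and C7-C3 each drop to a single bond, and C4-C7 rises to a double bond. The step drawn here, read from left to right, is a hetero-Diels-Alder reaction of a diene with a heterodienophile.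

The saddle point and the minima on both sides are optimised at B3LYP-D3(BJ)/def2-SVP, and every other level here is a single point on those geometries. At that saddle point the reacting atoms form a ring of six atoms, and its shape is exo. What is open? How high does this saddle point stand at each level, and by how much does each level differ from the level of the geometry? Where does the product end up against the two starting molecules?

The level is B3LYP-D3(BJ)/def2-SVP in the gas phase, the energies are given in electronic energy and a barrier is counted from the separated molecules, unless something else is named. We take the shifts before the barriers, beginning with the two levels that share one basis set and going on to the two that share another. Set against B3LYP-D3(BJ)/def2-SVP, B3LYP/6-31G(d)//B3LYP-D3(BJ)/def2-SVP raises the barrier, counted from the separated molecules, by 5.4 kcal/mol; both barriers are in electronic energy in the gas phase. Next in line, set against B3LYP-D3(BJ)/def2-SVP, M06-2X/6-31G(d)//B3LYP-D3(BJ)/def2-SVP moves the barrier, counted from the separated molecules, by 0.4 kcal/mol: the two values count as about the same; both barriers are in electronic energy in the gas phase. Turning to the other basis set, set against B3LYP-D3(BJ)/def2-SVP, PBE0-D3(BJ)/def2-TZVP//B3LYP-D3(BJ)/def2-SVP raises the barrier, counted from the separated molecules, by 1.2 kcal/mol; both barriers are in electronic energy in the gas phase. And for the remaining level, set against B3LYP-D3(BJ)/def2-SVP, ωB97X-D/def2-TZVP//B3LYP-D3(BJ)/def2-SVP raises the barrier, counted from the separated molecules, by 6.5 kcal/mol; both barriers are in electronic energy in the gas phase.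

Now we write the barriers themselves on the board, level by level: on the geometries optimised at B3LYP-D3(BJ)/def2-SVP, the saddle point's and those of the minima on both sides, the barrier in electronic energy above the separated molecules in the gas phase comes to 16.2 kcal/mol at B3LYP-D3(BJ)/def2-SVP, 21.6 kcal/mol at B3LYP/6-31G(d), 15.8 kcal/mol at M06-2X/6-31G(d), 17.4 kcal/mol at PBE0-D3(BJ)/def2-TZVP and 22.7 kcal/mol at ωB97X-D/def2-TZVP.

Then the other end of the path, the product against the two starting molecules. For the whole step from left to right, the calculation gives a -0.3 kcal/mol reaction energy at B3LYP-D3(BJ)/def2-SVP in the gas phase, in electronic energy, between the separate, relaxed molecules of the two sides. Alongside it stand a 4.6 kcal/mol reaction energy at B3LYP/6-31G(d)//B3LYP-D3(BJ)/def2-SVP in the gas phase, in electronic energy, between the separate, relaxed molecules of the two sides and a -8.1 kcal/mol reaction energy at M06-2X/6-31G(d)//B3LYP-D3(BJ)/def2-SVP in the gas phase, in electronic energy, between the separate, relaxed molecules of the two sides. The remaining two entries on the board are a -3.1 kcal/mol reaction energy at PBE0-D3(BJ)/def2-TZVP//B3LYP-D3(BJ)/def2-SVP in the gas phase, in electronic energy, between the separate, relaxed molecules of the two sides and a 1.1 kcal/mol reaction energy at ωB97X-D/def2-TZVP//B3LYP-D3(BJ)/def2-SVP in the gas phase, in electronic energy, between the separate, relaxed molecules of the two sides. Outside that comparison, ωB97M-V/def2-TZVP, which benchmarks usually find more accurate, gives this step a reaction energy of -4.0 kcal/mol on the same geometries. In electronic energy the step is therefore downhill, not uphill.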